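Two bonds have to be made in `Clc1ccccc1[N:2]=[N+:6]=[N-:9].C/[CH:5]=[CH:1]\[N+](=O)[O-]>>C[C@@H:5]1[N:9]=[N:6][N:2](c2ccccc2Cl)[C@@H:1]1[N+](=O)[O-]`: N2-C1 and N9-C5. N2 carries the chlorinated benzene ring, N9 is the terminal nitrogen of the azide, C1 carries the nitro group and C5 carries the methyl group. No bond is drawn as breaking: N2-N6 drops to a single bond, and so does C1-C5. The new bonds close a five-membered ring in the product, running through C5, N9, N6, N2 and C1 in turn. The step drawn here, read from left to right, is a 1,3-dipolar cycloaddition of an azide to an alkene.

At the saddle point the reacting atoms form a ring of five atoms. That saddle point and the minima on both sides were optimised at B3LYP-D3(BJ)/def2-SVP in the gas phase; every other level here is a single point on those structures. How high does the saddle point lie above the two separated molecules? How far does that figure differ from level to level? And what does each level give for the whole step? Unless the sentence names something else, read every energy as electronic energy at B3LYP-D3(BJ)/def2-SVP in the gas phase and every barrier as measured from the separated molecules.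

The comparison starts with ωB97X-D/def2-SVP, which shares its basis set with the level of the optimisation. Set against B3LYP-D3(BJ)/def2-SVP, ωB97X-D/def2-SVP//B3LYP-D3(BJ)/def2-SVP raises the barrier, counted from the separated molecules, by 4.7 kcal/mol; both barriers are in electronic energy in the gas phase. Next comes PBE0-D3(BJ)/def2-TZVP, which has another basis set. Set against B3LYP-D3(BJ)/def2-SVP, PBE0-D3(BJ)/def2-TZVP//B3LYP-D3(BJ)/def2-SVP raises the barrier, counted from the separated molecules, by 3.5 kcal/mol; both barriers are in electronic energy in the gas phase. The series closes with M06-2X/def2-TZVP, which uses that same basis set. Set against B3LYP-D3(BJ)/def2-SVP, M06-2X/def2-TZVP//B3LYP-D3(BJ)/def2-SVP raises the barrier, counted from the separated molecules, by 8.5 kcal/mol; both barriers are in electronic energy in the gas phase.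

Now the barriers themselves, in the same sequence. The reference for all three shifts is a barrier of 10.3 kcal/mol above the separated molecules, in electronic energy at B3LYP-D3(BJ)/def2-SVP in the gas phase. The opening single point of the series comes to a barrier of 15.0 kcal/mol above the separated molecules, in electronic energy at ωB97X-D/def2-SVP//B3LYP-D3(BJ)/def2-SVP in the gas phase. The next entry is a barrier of 13.8 kcal/mol above the separated molecules, in electronic energy at PBE0-D3(BJ)/def2-TZVP//B3LYP-D3(BJ)/def2-SVP in the gas phase. The closing entry is a barrier of 18.8 kcal/mol above the separated molecules, in electronic energy at M06-2X/def2-TZVP//B3LYP-D3(BJ)/def2-SVP in the gas phase.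

There remains the whole step, from the two open-chain partners to the closed ring. The level of the optimisation assigns it a reaction energy that comes to -31.0 kcal/mol between the separate, relaxed molecules of the two sides, in electronic energy at B3LYP-D3(BJ)/def2-SVP in the gas phase. The single points, taken in the same sequence, open with a reaction energy that comes to -38.4 kcal/mol between the separate, relaxed molecules of the two sides, in electronic energy at ωB97X-D/def2-SVP//B3LYP-D3(BJ)/def2-SVP in the gas phase. Then comes a reaction energy that comes to -33.8 kcal/mol between the separate, relaxed molecules of the two sides, in electronic energy at PBE0-D3(BJ)/def2-TZVP//B3LYP-D3(BJ)/def2-SVP in the gas phase. The series ends with a reaction energy that comes to -32.0 kcal/mol between the separate, relaxed molecules of the two sides, in electronic energy at M06-2X/def2-TZVP//B3LYP-D3(BJ)/def2-SVP in the gas phase.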